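`O=[N+]([O-])c1cccc([C:7]2=[CH:6][C:9](=O)[CH2:8]2)c1`

An aryl ring bearing a nitro group meta to its point of attachment sits on C7 in this reaction: `O=[N+]([O-])c1cccc([C:7]2=[CH:6][C:9](=O)[CH2:8]2)c1>>O=[N+]([O-])c1cccc([C:7]([CH:6]=[C:9]=O)=[CH2:8])c1`. As drawn, from left to right, this step is an electrocyclic ring opening of a cyclobutenone to a vinylketene. The reactant is a four-membered carbon ring of C7, C6, C9 and C8, with the carbonyl oxygen on C9. C6 bears one hydrogen and C8 bears two. C7 and C6 share the ring's double bond. The product is an open chain with a ketene unit at one end and a methylene group at the other. C9-C8 breaks, which opens the ring and leaves C9 bonded to C6 and the oxygen. C9-C6 rises to a double bond, giving the ketene unit of C6, C9 and the oxygen. C7-C8 rises to a double bond, and C8 is the methylene carbon of the chain. C6-C7 drops to a single bond, and this bond joins the ketene unit to C7, the alkene carbon that holds the aryl ring. No structure was relaxed in a solvent model: each such model acts on the gas-phase geometries as they are; the level is B3LYP-D3(BJ)/def2-SVP throughout, and the kind of energy is electronic; each barrier stands above the reactant at its lowest located minimum. In the gas phase this step's barrier is 25.1 kcal/mol; in a conductor-like polarizable continuum model of acetonitrile it is 27.2 kcal/mol: a change of +2.1 kcal/mol. Looking at all 919 counted steps of this class, the median of the shifts is +1.4 kcal/mol, and +0.4 kcal/mol to +2.1 kcal/mol is the span of eight in ten; this step is one of the counted; it lies at the upper edge of that span. When a further step of the class is taken up, add 1.4 kcal/mol to its barrier in the gas phase to estimate the one in the conductor-like model of acetonitrile; the margin on that is 1.0 kcal/mol (so far does the span reach from its median); the margin is as wide as the shift scatters in the class and says nothing of a model's accuracy; at 1.0 kcal/mol the margin is over half of the median's 1.4 kcal/mol: the rule says which way the barrier shifts rather than how far. This step's barrier by the rule is 25.1 kcal/mol plus 1.4 kcal/mol, which is 26.5 kcal/mol; computed in the conductor-like model of acetonitrile, the barrier is 27.2 kcal/mol; the gap, 0.7 kcal/mol, lies inside the margin; with nothing added the gap would be 2.1 kcal/mol.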